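The reactant side as drawn is a single open chain: a carboxylic acid group attached to an imine carbon, which also carries a propyl group. The whole step is `[H]/N=C(\C[CH2:1]C)[C:3](=O)[OH:8]>>[H]/N=C1\C[CH:1](C)[C:3]1=O.[OH2:8]`. On the product side a four-membered ring stands beside a molecule of water. Two bonds form, C1-C3 and O8-H1, and two bonds break, C1-H1 and C3-O8. For the far side of this change, the product end of the path is one complex in which the product molecules lie side by side.

Reactant end of the path, transition state, product end: in that order, the named atoms' IAO charges, at B3LYP-D3(BJ)/def2-SVP, in e: C1 -0.22, -0.31, -0.15; H1 0.13, 0.30, 0.34; O8 -0.48, -0.60, -0.69; C3 0.50, 0.44, 0.36. O8 is the hydroxyl oxygen of the acid group, bonded to the carbonyl carbon in the reactant and found in the water molecule afterwards; among the named atoms O8 has become more negative by 0.12 e on the way to the transition state, more than any other. H1 is a hydrogen of the middle methylene group of the propyl chain, the one that ends on the water oxygen; among the named atoms H1 has become more positive by 0.17 e on the way to the transition state, more than any other.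

Bond by bond, the Wiberg order (IAO basis, at B3LYP-D3(BJ)/def2-SVP) at the reactant end of the path, the transition state, the product end: C1-C3 0.00, 0.34, 0.93; O8-H1 0.00, 0.44, 0.88; C1-H1 0.95, 0.31, 0.00; C3-O8 1.07, 0.45, 0.02. C1-H1 is the bond from that methylene carbon to its departing hydrogen, and C1-C3 joins the same carbon to the carbonyl carbon and closes the ring; of the bonds that form or break, C1-H1, which breaks, has come furthest at the transition state, 67% of its change in bond order, and C1-C3, which forms, least, 36%. The synchronicity at the transition state is 0.88: it is counted over the bonds that form or break (C1-C3, O8-H1, C1-H1 and C3-O8), and 1 would mean that all of them have gone through the same share of their change in bond order. The Wiberg orders of an atom's own changing bonds, summed at the reactant end of the path, then at the transition state, then at the product end: O8 (O8-H1 and C3-O8): 1.07, 0.89, 0.90, with a value at the transition state that is neither its lowest nor its highest by as much as 0.10; H1 (O8-H1 and C1-H1): 0.95, 0.75, 0.88, with its lowest value at the transition state. The reacting atoms C1, H1, O8 and C3 form a ring of four atoms at the transition state, and for the passage through it the calculation gives a barrier of 88.8 kcal/mol in electronic energy above the minimum at the reactant end of the path at ωB97M-V/def2-TZVP//B3LYP-D3(BJ)/def2-SVP in the gas phase.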